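In `C[C:9]1=[CH:4][C@H:2](c2ccccc2)[S:7](=O)(=O)[CH2:1]1>>C[C:9](/[CH:4]=[CH:2]/c1ccccc1)=[CH2:1].O=[S:7]=O`, a phenyl group sits on C2 and a methyl group on C9, while C1 is a methylene carbon and S7 bears two oxygen atoms. As drawn, from left to right, this step is a cheletropic loss of sulfur dioxide from a 3-sulfolene to a diene. The reactant `C[C:9]1=[CH:4][C@H:2](c2ccccc2)[S:7](=O)(=O)[CH2:1]1` is a five-membered ring of C1, S7, C2, C4 and C9, with its one carbon-carbon double bond between C4 and C9. S7 stands between C1 and C2. C2 is a stereocentre, carrying a hydrogen beside the phenyl group, and C4 carries a single hydrogen. Two bonds break, C2-S7 and C1-S7, and S7 leaves with its two oxygen atoms as sulfur dioxide, `O=S=O`. C4-C9 drops to a single bond. C2-C4 rises to a double bond, and C9-C1 rises to a double bond. The open-chain diene `[CH2:1]=[C:9](C)/[CH:4]=[CH:2]/c1ccccc1` has the four carbons C1, C9, C4 and C2 as its backbone. Its terminal methylene carbon is C1, and the double bond at C2 is drawn trans, with the phenyl group and C9 on opposite sides. C2 is no stereocentre in the diene. Barriers are heights above the reactant at its lowest located minimum; barriers are told in electronic energy, at B3LYP-D3(BJ)/def2-SVP; the structures are the gas-phase ones throughout, and a solvent model is laid on them in single-point calculations. For this step the calculation gives a barrier of 16.1 kcal/mol in the gas phase and of 16.4 kcal/mol in a conductor-like polarizable continuum model of toluene; that makes a shift of +0.3 kcal/mol. In the class as counted, 494 steps, the shifts centre on a median of +0.7 kcal/mol, with eight of ten inside +0.1 kcal/mol to +1.2 kcal/mol; this step is one of the counted; it lies within that span. If a further step of this class is in question, the barrier in the conductor-like model of toluene is estimated as the one in the gas phase plus 0.7 kcal/mol; the margin that goes with the estimate is 0.6 kcal/mol, the farthest that the span runs from its median; the margin is as wide as the shift scatters in the class and says nothing of a model's accuracy; the margin of this class is larger than half of its median shift (0.6 kcal/mol against 0.7 kcal/mol): in eight of ten counted steps the barrier shifts the same way, by +0.1 kcal/mol at one end and +1.2 kcal/mol at the other. This step's barrier by the rule is 16.1 kcal/mol plus 0.7 kcal/mol, which is 16.8 kcal/mol, and the calculation in the conductor-like model of toluene has 16.4 kcal/mol, a distance of 0.4 kcal/mol, inside the margin; with nothing added the gap would be 0.3 kcal/mol: on this step the rule does worse than leaving the barrier as it is. On the same geometries the more reliable ωB97M-V/def2-TZVP gives this step a gas-phase barrier of 29.9 kcal/mol.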